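Start with what sits on the reacting atoms in `O=[C:8]=[CH2:5].O=[C:7]=[CH:9]Cl>>O=[C:8]1[CH2:5][C:7](=O)[C@@H:9]1Cl`. As drawn, from left to right, this step is a [2+2] cycloaddition of two ketenes to a cyclobutane-1,3-dione.

What do you find on each atom? Take the parent ketene. C8 carries a doubly bonded oxygen and is joined by a further double bond to C5, and C5 carries two hydrogens and nothing else. Now take the chloroketene. C7 likewise carries a doubly bonded oxygen and is joined by a further double bond to C9, and C9 carries one hydrogen and one chlorine. What separates the two partners, then? A single substituent: the chlorine on C9 stands where the parent ketene has a hydrogen on C5.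

Which bonds change? Follow the labels. C5, the methylene end of the parent ketene, bonds to C7, the oxygen-bearing carbon of the chloroketene: C5-C7 forms. C9, the chlorine-bearing end of the chloroketene, bonds to C8, the oxygen-bearing carbon of the parent ketene: C8-C9 forms. Two bonds form, and none breaks.

And the old carbon-carbon double bonds? C5-C8 drops to a single bond, and C9-C7 drops to a single bond. The carbon-oxygen double bonds at C7 and C8 stand on both sides of the arrow.

What is new in the product? A ring of four carbons, running C8, C5, C7, C9, in which C5 keeps its two hydrogens and C9 keeps its hydrogen and its chlorine.

Counted from the separated molecules: electronic energies, gas phase, geometries from B3LYP-D3(BJ)/def2-SVP throughout. At M06-2X/def2-TZVP this step's barrier is 15.3 kcal/mol, at ωB97M-V/def2-TZVP 14.3 kcal/mol: a move by -1.0 kcal/mol. The class's own record, 99 steps computed alike: a median move of -0.4 kcal/mol, eight of ten from -1.3 kcal/mol to +0.2 kcal/mol: this step lies inside that span. Between M06-2X/def2-TZVP and ωB97M-V/def2-TZVP the class's median move is small, -0.4 kcal/mol: on a next step of this class computed alike it is the allowance that counts: 0.9 kcal/mol around the barrier at M06-2X/def2-TZVP with the median added, as in eight of ten or more of these steps. On this step itself 15.3 kcal/mol with the median added gives 14.9 kcal/mol, 0.6 kcal/mol from the 14.3 kcal/mol at ωB97M-V/def2-TZVP: within that allowance; taken as it is, the barrier at M06-2X/def2-TZVP misses that at ωB97M-V/def2-TZVP by 1.0 kcal/mol; this step is one of the 99 steps counted.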